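`N[C:2](=[O:4])[CH:3]=[CH2:5]`

The bonds of this step change in a ring of four atoms at the saddle point, C2, C3, C5 and O4, and the step as drawn is `N[C:2](=[O:4])[CH:3]=[CH2:5]>>N[C:2]1=[CH:3][CH2:5][O:4]1`. A carbon-oxygen bond forms, a carbon-carbon single bond becomes a double bond, a carbon-carbon double bond becomes a single bond and a carbon-oxygen double bond becomes a single bond: this step and the other members of its class, steps that start from one molecule, taken from a public data set and computed anew, share this pattern of bonds. The sorting looks at the changing bonds and at which of them share an atom, at nothing beyond in the molecule; the members hold up to 8 non-hydrogen atoms. The reactant, `[CH2:5]=[CH:3][C:2](N)=[O:4]`, is acrylamide, an open chain of three carbons. C2 is the carbonyl carbon: it carries the amino group, is double-bonded to O4 and is joined by a single bond to C3. C3 bears one hydrogen and is double-bonded to C5, a terminal methylene carbon with two hydrogens. The new bond is C5-O4, which links the carbonyl oxygen to that terminal carbon. C3-C5 drops to a single bond, C2-O4 drops to a single bond, and C2-C3 rises to a double bond. The product, `N[C:2]1=[CH:3][CH2:5][O:4]1`, is a four-membered ring of three carbons and one oxygen. In this ring O4 bears two carbons, C2 and C5; C2 carries the amino group and the ring's double bond to C3; C5 is a methylene group. Both barriers count from the minimum at the reactant end of the path, at B3LYP-D3(BJ)/def2-SVP in the gas phase, with geometries and harmonic frequencies of that level; in this class one molecule passes through the saddle point. At absolute zero the vibrations still hold energy, the zero-point energy; its change up to the saddle point corrects the electronic barrier. This step's barrier is 61.1 kcal/mol in electronic energy and 59.9 kcal/mol with zero-point energy: a correction of -1.2 kcal/mol. -0.9 kcal/mol is the median correction over 108 of the class's steps, and -1.6 kcal/mol to -0.3 kcal/mol holds four in five of them; the step told here lies inside that range. A margin of 0.7 kcal/mol around the electronic barrier less 0.9 kcal/mol took in at least four in five of these steps: keep it for a further step. Checked on this step itself: 60.2 kcal/mol from the rule, 59.9 kcal/mol from the calculation, a distance of 0.3 kcal/mol, inside the margin.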